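`C[S@@:3]([CH2:1][C:8](C(=O)C(F)(F)F)=[CH2:2])=[O:6]`

Start with the ring of five atoms in which the bonds change: S3, C1, C8, C2 and O6. The reaction as drawn is `C[S@@:3]([CH2:1][C:8](C(=O)C(F)(F)F)=[CH2:2])=[O:6]>>C[S:3][O:6][CH2:2][C:8](C(=O)C(F)(F)F)=[CH2:1]`. On the left, S3 is bonded to a methyl group, to C1 and, by a double bond, to O6. C1 is a methylene carbon joined to C8, and C8 is joined by a double bond to the methylene end C2. C8 also carries the ketone with its trifluoromethyl group. O6 and C2 share no bond on the left, and C1 and S3 share none on the right.

As drawn, from left to right, this step is a [2,3]-sigmatropic rearrangement of an allylic sulfoxide or selenoxide (the Mislow-Evans type).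

Read across the arrow, C2-O6 forms and C1-S3 breaks. In the drawn structures C8-C1 rises to a double bond, C2-C8 drops to a single bond and S3-O6 drops to a single bond. On the right, S3 keeps its methyl group and is bonded to O6 by a single bond, O6 is bonded to C2, and C1 has become the methylene end of the new double bond. The ketone and its trifluoromethyl group stay on C8 on both sides. S3 is a stereocentre on the left and none on the right.

For the energies, the level is B3LYP-D3(BJ)/def2-SVP in the gas phase and the energies are given in electronic energy, unless something else is named; a barrier is counted from the minimum at the reactant end of the path. For the bonds, bond orders are Wiberg bond orders in the IAO basis and charges are IAO charges.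

What lengths and bond orders do C2-O6 and C1-S3 show along the path? 50% into the stretch of the path in which the bonds change, the electronic energy at B3LYP-D3(BJ)/def2-SVP in the gas phase stands at 10.9 kcal/mol above the minimum at the reactant end of the path; C2-O6 is 1.96 Å long (bond order 0.41), C1-S3 is 2.24 Å long (0.54). Where does the transition state lie? The transition state comes at 53% of the stretch of the path in which the bonds change. How far have the bond changes come there? Judged by how far the bond changes have come at the transition state, 44% on average (under 40% early, over 60% late), the transition state is central; the per cent of the stretch says where it lies on the way, which is another measure. Along the path the bonds change in one stage.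

How high is that saddle point? The calculation gives a barrier of 11.0 kcal/mol in electronic energy above the minimum at the reactant end of the path at B3LYP-D3(BJ)/def2-SVP in the gas phase. Right beside it stands a barrier of 21.4 kcal/mol in electronic energy above the minimum at the reactant end of the path at ωB97M-V/def2-TZVP//B3LYP-D3(BJ)/def2-SVP in the gas phase.

Past the saddle point the atoms to look at are the same two pairs, C2 with O6 and C1 with S3. 98% into the stretch of the path in which the bonds change, the electronic energy at B3LYP-D3(BJ)/def2-SVP in the gas phase stands at 1.7 kcal/mol below the minimum at the reactant end of the path; C2-O6 is 1.46 Å long (bond order 0.91), C1-S3 is 2.93 Å long (0.06). At 98% of that stretch the path is not yet at its end: the energy there lies 4.8 kcal/mol above the minimum at the product end of the path. The step has a reaction energy of -6.5 kcal/mol in electronic energy between the minima at the two ends of the path at B3LYP-D3(BJ)/def2-SVP in the gas phase. The def2-SVP basis is too small for the bonds of oxidised sulfur. With the geometries unchanged, a better level, ωB97M-V/def2-TZVP, gives this step a reaction energy of +4.4 kcal/mol. In electronic energy the step is therefore uphill, not downhill.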